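Which number is "the barrier" for this hydrogen shift, when I keep seeing several for one saddle point?

Let us begin with the drawing, `CCC[Si-:8](CCC)[S@H+:3]C>>CCC[SiH:8](CCC)[S:3]C`. Si8 carries two propyl groups and a formal negative charge. Bonded to it stands S3, which carries a methyl group, H3 and a formal positive charge. On the right of the arrow, the former H3 stands on Si8, and neither atom bears a charge. So S3-H3 breaks and Si8-H3 forms.

As drawn, from left to right, this step is a shift of a hydrogen from sulfur to silicon in the Lewis adduct of a silylene with a single thiol molecule, the second half of the insertion into the S-H bond, computed in the gas phase.

Three questions are open for us. How high is the saddle point between the two ends? Where does it stand in each kind of energy? What do the treatment of low modes and the standard state do to it?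

We need one convention to start from: unless something else is named, an energy here is an electronic energy at ωB97M-V/def2-TZVP on geometries from B3LYP-D3(BJ)/def2-SVP in the gas phase and a barrier is counted from the reactant at its lowest located minimum. The hydrogen, on its way from S3 to Si8, crosses a 14.2 kcal/mol barrier above the reactant at its lowest located minimum, in electronic energy at ωB97M-V/def2-TZVP//B3LYP-D3(BJ)/def2-SVP in the gas phase. That figure is the starting rung of a ladder of kinds of energy.

The next rung holds a 12.2 kcal/mol barrier above the reactant at its lowest located minimum, in electronic energy with zero-point energy at ωB97M-V/def2-TZVP//B3LYP-D3(BJ)/def2-SVP in the gas phase. Enthalpy brings us to a 12.0 kcal/mol barrier above the reactant at its lowest located minimum, in enthalpy at ωB97M-V/def2-TZVP//B3LYP-D3(BJ)/def2-SVP in the gas phase. Free energy then stands as a 12.4 kcal/mol barrier above the reactant at its lowest located minimum, in free energy (harmonic, 1 atm) at ωB97M-V/def2-TZVP//B3LYP-D3(BJ)/def2-SVP in the gas phase. The low modes, treated after Grimme, give a 12.3 kcal/mol barrier above the reactant at its lowest located minimum, in free energy (low modes after Grimme, 1 atm) at ωB97M-V/def2-TZVP//B3LYP-D3(BJ)/def2-SVP in the gas phase.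

The standard state of a dissolved species' free energy is the reference concentration at which each species is taken to stand. On that footing, the harmonic treatment shows a 12.4 kcal/mol barrier above the reactant at its lowest located minimum, in free energy (harmonic, 1 M) at ωB97M-V/def2-TZVP//B3LYP-D3(BJ)/def2-SVP in the gas phase. The treatment after Grimme, on the same footing, shows a 12.3 kcal/mol barrier above the reactant at its lowest located minimum, in free energy (low modes after Grimme, 1 M) at ωB97M-V/def2-TZVP//B3LYP-D3(BJ)/def2-SVP in the gas phase.

You can also walk the same ladder from the electronic energy at the level of the geometries. On its first rung, the barrier, counted from the reactant at its lowest located minimum, falls by 2.0 kcal/mol when electronic energy with zero-point energy takes the place of electronic energy at B3LYP-D3(BJ)/def2-SVP in the gas phase. With enthalpy as the next rung, the barrier, counted from the reactant at its lowest located minimum, falls by 2.2 kcal/mol when enthalpy takes the place of electronic energy at B3LYP-D3(BJ)/def2-SVP in the gas phase. For the harmonic free energy, the barrier, counted from the reactant at its lowest located minimum, falls by 1.8 kcal/mol when free energy (harmonic, 1 atm) takes the place of electronic energy at B3LYP-D3(BJ)/def2-SVP in the gas phase. For the low modes after Grimme, the barrier, counted from the reactant at its lowest located minimum, falls by 1.9 kcal/mol when free energy (low modes after Grimme, 1 atm) takes the place of electronic energy at B3LYP-D3(BJ)/def2-SVP in the gas phase. On the concentration footing, the barrier, counted from the reactant at its lowest located minimum, falls by 1.8 kcal/mol when free energy (harmonic, 1 M) takes the place of electronic energy at B3LYP-D3(BJ)/def2-SVP in the gas phase. The last rung is the treatment after Grimme on that footing, where the barrier, counted from the reactant at its lowest located minimum, falls by 1.9 kcal/mol when free energy (low modes after Grimme, 1 M) takes the place of electronic energy at B3LYP-D3(BJ)/def2-SVP in the gas phase.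

Now to where the step leads. The path ends with a reaction energy of -55.9 kcal/mol between the minima at the two ends of the path, in electronic energy at ωB97M-V/def2-TZVP//B3LYP-D3(BJ)/def2-SVP in the gas phase. The calculation also reports a reaction energy of -53.8 kcal/mol between the minima at the two ends of the path, in electronic energy at B3LYP-D3(BJ)/def2-SVP in the gas phase.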